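Which bonds change in the step `N#CC[N+:9](=[CH2:1])[CH-:10]/[CH:2]=[CH:5]\[CH3:6]>>N#CC[N:9]([CH3:1])/[CH:10]=[CH:2]\[CH:5]=[CH2:6]`, and what is each molecule? H6-C1 has to be made and H6-C6 has to be broken. The step drawn here, read from left to right, is a [1,6] shift of hydrogen from a methyl group, cis to the dipole on the far carbon of the vinyl group, to the methylene end of a vinyl azomethine ylide, giving an N-methyl-1-aminodiene. The reactant, `[CH2:1]=[N+:9]([CH-:10]/[CH:2]=[CH:5]\[CH3:6])CC#N`, is a neutral molecule with two opposite formal charges, positive on N9 and negative on C10. The cyanomethyl group stands on N9. H6 is one of three hydrogens on C6, and C1 carries two hydrogens. N9-C1 drops to a single bond, and C1 becomes the methyl carbon on N9 in the product, `[CH2:6]=[CH:5]/[CH:2]=[CH:10]\[N:9]([CH3:1])CC#N`. C2-C10 rises to a double bond, C5-C2 drops to a single bond, and C6-C5 rises to a double bond. The product carries no formal charge on any atom, and C6 is now the terminal methylene carbon of the diene. N9 and C5 stand cis across C2-C10 in the product as drawn. Everything here is at B3LYP-D3(BJ)/def2-SVP in the gas phase, the geometries and harmonic frequencies too; both reaction energies are taken between the reactant and the product, each at its lowest located minimum, the reactant side's energy being taken off the product side's; throughout this class one molecule becomes another. A correction of +1.1 kcal/mol leads from this step's reaction energy of -25.2 kcal/mol in electronic energy to -24.1 kcal/mol with zero-point energy. Every vibration keeps some energy even at absolute zero, its zero-point energy, and the correction is the change of that energy; the number of molecules stays the same, so no free motion is traded for vibration: the correction comes from vibrations that have grown stiffer or softer. For the 17,607 computed steps of whatever class in which one molecule becomes another, the largest with 26 non-hydrogen atoms, 0.0 kcal/mol is the median correction, and from -0.9 kcal/mol to +1.9 kcal/mol lie four in five; a step of an unknown class can go by the rule by the count of molecules: its electronic reaction energy alone, with a margin of 1.9 kcal/mol. In this class by itself 127 steps are counted: a median correction of +1.0 kcal/mol, with four in five from +0.6 kcal/mol to +1.6 kcal/mol; this step's own correction lies inside that range. The class's own rule puts the reaction energy with zero-point energy of a further step of the class at its electronic reaction energy plus 1.0 kcal/mol, margin 0.6 kcal/mol (how far that range reaches from its median: at least four in five of the counted steps stay within that margin); a margin here is on the correction alone, not on the reaction energy's own accuracy; the class's margin, 0.6 kcal/mol, is more than half of its median correction's 1.0 kcal/mol: the class's rule tells the sign of the correction rather than its size. Worked on this step, the rule by the count of molecules keeps -25.2 kcal/mol; the calculation has -24.1 kcal/mol; the two lie 1.1 kcal/mol apart, inside the count's margin of 1.9 kcal/mol. The class's rule on this step: -25.2 kcal/mol plus 1.0 kcal/mol gives -24.2 kcal/mol, which lies 0.1 kcal/mol from the computed -24.1 kcal/mol, inside the class's margin of 0.6 kcal/mol; on this step the class's rule is the closer of the two.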